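`Fc1cccc[c:4]1[S@@+:1]([CH2-:8])[CH2:7][CH3:6]`

Sulfur S1 carries a positive formal charge and is bonded to three carbons: the methylene carbon C8, which carries the negative formal charge right beside it; the methylene carbon C7 of an ethyl group; and C4 of a benzene ring whose neighbouring ring carbon bears fluorine. C6 is the methyl end of that ethyl group, and H6 is one of its three hydrogens. The step as drawn is `Fc1cccc[c:4]1[S@@+:1]([CH2-:8])[CH2:7][CH3:6]>>Fc1cccc[c:4]1[S:1][CH3:8].[CH2:7]=[CH2:6]`.

The step drawn here, read from left to right, is an alpha',beta elimination of a free sulfonium ylide over five centres, the ylide carbon taking the beta hydrogen, giving an alkene and a sulfide.

The left side is a single molecule, `[CH2-:8][S@@+:1]([CH2:7][CH3:6])[c:4]1ccccc1F`, neutral overall, and the drawing fixes a configuration at S1. The right side has two molecules. One is the aryl methyl sulfide `[CH3:8][S:1][c:4]1ccccc1F`, in which neither S1 nor C8 has a formal charge and S1 has no configuration drawn. The other is ethene, `[CH2:7]=[CH2:6]`, built from C7 and C6. One new bond appears, H6-C8, which gives C8 three hydrogens and makes it a methyl carbon. Two bonds are gone: H6-C6, which leaves C6 with two hydrogens, and C7-S1, which separates the two-carbon piece from sulfur. C6-C7 rises to a double bond. The five centres of the drawn step are S1, C7, C6, H6 and C8.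

The level is B3LYP-D3(BJ)/def2-SVP in the gas phase, for geometries and harmonic frequencies too; for both reaction energies the reactant side's energy is taken off the product side's: a difference between the separate, relaxed molecules of the two sides; the class is one in which one molecule becomes two; the free energies refer to 298.15 K and to ideal gases at 1 atm each; by the entropy term is meant minus the temperature times the step's change of entropy: plus where entropy falls, minus where it rises. This step's reaction energy: -27.8 kcal/mol in electronic energy, -40.5 kcal/mol in free energy; the correction is -12.7 kcal/mol. Where one molecule moved and turned freely there are two, and some vibration has become free motion: the entropy term alone comes to -11.5 kcal/mol; the remaining -1.2 kcal/mol of the correction comes from zero-point energy and thermal enthalpy. Over 8,900 computed steps of every class in which one molecule becomes two (up to 27 non-hydrogen atoms), the corrections have -15.2 kcal/mol as their median, and four in five of them lie from -17.1 kcal/mol to -13.4 kcal/mol; without a class to go by, the rule by the count of molecules gives the estimate: the electronic reaction energy less 15.2 kcal/mol, with a margin of 1.9 kcal/mol. The margin is too narrow for some kinds of splitting, though, which take off about 18 kcal/mol. The 62 steps counted for this class have their median correction at -13.0 kcal/mol, and four in five of the corrections lie between -13.9 kcal/mol and -12.0 kcal/mol; this step lies inside that range. To estimate the reaction energy in free energy of a further step of this class, take 13.0 kcal/mol off its electronic reaction energy and allow a margin of 1.0 kcal/mol (how far that range reaches from its median: at least four in five of the counted steps stay within that margin); the margins told here describe the correction's spread, not the reaction energy's accuracy. The rule by the count of molecules, worked on this step, gives -43.0 kcal/mol where the calculation has -40.5 kcal/mol: 2.5 kcal/mol apart, outside that rule's margin of 1.9 kcal/mol. The class's rule yields -27.8 kcal/mol less 13.0 kcal/mol, that is -40.8 kcal/mol, and leaves 0.3 kcal/mol to the computed -40.5 kcal/mol: inside the class's margin of 1.0 kcal/mol; on this step the class's rule is the closer of the two.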